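The reaction as drawn is `[CH:10](/[C@@H](C)[C@@H]1C(=O)CCC2[C@@]1([C@H](C)C[C@H](C=2)O)C)=[N:2]\c1ccc(cc1)F.[N:4]1(CCC[C@H]1[C:8]([OH:6])=O)/[CH:1]=[CH:7]\C>>[C:8](=O)([C@@H]1CCC/[N+:4]1=[CH:1]\[C@@H:7]([C@H:10]([NH:2]c1ccc(cc1)F)[C@@H](C)[C@@H]1C(=O)CCC2[C@@]1([C@@H](C[C@H](C=2)O)C)C)C)[O-:6]`. In the substrate, the imine carbon C10 bears a hydrogen and a carbon that carries a methyl group, and N2 bears a fluorophenyl ring. In the propanal proline enamine, C7 bears a methyl group, C1 is bonded to the ring nitrogen N4, and the ring carbon next to N4 carries the carboxylic acid, with C8 as its carbon and O6 as its hydroxyl oxygen, which holds H6. Comparing the two sides of the drawing, two bonds form, C10-C7 and N2-H6, and H6-O6 breaks. C1-C7 drops to a single bond, N4-C1 rises to a double bond, and C10-N2 drops to a single bond. In the product, N4 carries a formal positive charge and O6 a formal negative one. The drawing shows an addition of a proline enamine to an imine.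

How high is the barrier of this step, in which kind of energy, and counted from where? Energies here come in the setting: gas-phase electronic energy, with barriers measured from the separated molecules, unless noted. The energies and structures were produced by the neural network potential OrbMol v2. This step has a 7.9 kcal/mol barrier, in electronic energy, above the separate molecules. One starting conformer lies behind the barrier.

The kind of energy comes next. The treatment of low modes after Grimme gives each vibration an entropy between that of a harmonic oscillator and that of a free rotor, nearer the rotor the softer the vibration, while zero-point energy and enthalpy stay harmonic. In free energy (298 K, 1 atm, Grimme's treatment of low modes), the barrier from the separated molecules stands 17.4 kcal/mol above its value in electronic energy. That gives the step a 25.3 kcal/mol barrier, in free energy, above the isolated molecules.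

From which zero is the barrier of two partners counted? From the two partners' complex the electronic barrier is 7.6 kcal/mol higher than from the separate molecules. On that count this step has a 15.5 kcal/mol barrier, in electronic energy, above the complex of the two partners. Its free-energy counterpart is a 17.5 kcal/mol barrier, in free energy, above the complex of the two partners.

What remains is the product side. This step shows a reaction energy of -3.7 kcal/mol, in electronic energy, between the path's two minima (from the complex, not from the separate molecules). The potential imitates ωB97M-V/def2-TZVPD. The energy of the saddle point was lowered by three tenths of a kcal/mol, a shift fitted to DFT on similar steps.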